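The ring of atoms in which the bonds change belongs to the saddle point of this step, `C=[CH:9][N:5](N)[CH2:2][N:3](N)N>>N[N:5]=[CH2:2].C=[CH:9][N:3](N)N`, and it holds four atoms: C2, N3, C9 and N5. The bonds that change in this step: a carbon-nitrogen bond forms, two carbon-nitrogen bonds break and a carbon-nitrogen single bond becomes a double bond; the members of its class, steps that start from one molecule, drawn from a public data set and recomputed here, share this pattern. For the class it counts which bonds change and which of them share an atom, nothing else in the molecule; no member has more than 10 non-hydrogen atoms. Read it the way you read any scheme, starting with the drawing of the reactant, `C=[CH:9][N:5](N)[CH2:2][N:3](N)N`, an open chain of eight non-hydrogen atoms: three carbons and five nitrogens. At its centre stands C2, a methylene carbon with two hydrogens, joined by single bonds to two nitrogens, N5 and N3. N5 has three neighbours: C2, an amino group and C9. C9 is the inner carbon of a vinyl group: it carries one hydrogen and is double-bonded to a terminal methylene carbon. N3 also has three neighbours: C2 and two amino groups. Neither N3 nor N5 bears a hydrogen of its own. In this step N3-C9 forms, N5-C9 breaks and C2-N3 breaks, while C2-N5 rises to a double bond. The one molecule gives two. The first product, `[CH2:2]=[N:5]N`, is new in its double bond C2-N5: C2 now bears two hydrogens and N5 one amino group. The second product, `C=[CH:9][N:3](N)N`, is new in the bond N3-C9: N3 now bears the vinyl group and two amino groups. B3LYP-D3(BJ)/def2-SVP for energies, geometries and harmonic frequencies alike, an ideal gas at 298.15 K and 1 atm; in this class one molecule passes through the saddle point, and barriers count from the minimum at the reactant end of the path. A Gibbs free energy of activation adds to the electronic barrier the changes in zero-point energy, thermal enthalpy and, times minus the temperature, entropy. A correction of -0.2 kcal/mol leads from this step's barrier of 70.7 kcal/mol in electronic energy to 70.5 kcal/mol in free energy. 156 of this class's steps give a median correction of -1.9 kcal/mol; their middle four fifths span -3.6 kcal/mol to -0.6 kcal/mol; the step told here lies over that range. A margin of 1.7 kcal/mol around the electronic barrier less 1.9 kcal/mol took in at least four in five of these steps: keep it for a further step. 70.7 kcal/mol less 1.9 kcal/mol leaves 68.8 kcal/mol; computed: 70.5 kcal/mol; the gap, 1.7 kcal/mol, lies inside the margin; the margin is the longer of that range's two sides from the median, so a step beyond the end nearer the median can still lie inside it.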